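In `c1ccc(/[CH:5]=[CH:7]\[CH2:4][SiH3:6])cc1>>c1ccc([C@H:5]([SiH3:6])[CH:7]=[CH2:4])cc1`, which of the two silicon-carbon bonds moves first, the old one or the new one?

The step drawn here, read from left to right, is a 1,3-silyl shift of an allylsilane.

What has to change can be read off the drawing. Si6-C4 breaks and Si6-C5 forms, and the same silicon takes part in both bonds. The carbon chain changes as well: C7-C5 drops to a single bond, and C4-C7 rises to a double bond.

Which groups stand on the reacting atoms? C4 is a methylene carbon that holds the silyl group at the start and ends as the terminal carbon of a vinyl group. C5 carries the phenyl ring. In the product it also bears silicon, C7 and one hydrogen, which makes it a stereocentre.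

Where does silicon stand at the saddle point? The bond at the start of the path gives Si6-C4 measuring 1.90 Å at the reactant end of the path, and the bond at the end gives Si6-C5 measuring 1.91 Å at the product end of the path. Between them, the optimised saddle point has Si6-C5 at 2.40 Å and Si6-C4 at 2.41 Å at the transition state.

Do those two distances tell the whole story of the bonding? The bond orders come next: the charges are IAO charges and the bond orders are of Wiberg's kind, in the IAO basis, at B3LYP-D3(BJ)/def2-SVP. The saddle point holds Si6-C5 with a bond order of 0.22 at the transition state and Si6-C4 with a bond order of 0.21.

How far has each bond come? Si6-C4 has covered 76% of the way to its product bond order, while Si6-C5 has covered 22% of the way to its product bond order. On average the two forming and breaking bonds stand at 49% of their change in bond order, and the transition state is central.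

Which way does charge shift as silicon crosses over? For the migrating atom the calculation has 0.64 e on Si6 at the reactant end of the path and 0.74 e on Si6 at the transition state. The carbon it leaves shows -0.51 e on C4 at the reactant end of the path and -0.42 e on C4 at the transition state. The carbon it joins shows -0.16 e on C5 at the reactant end of the path and -0.26 e on C5 at the transition state.

What of the sequence along the whole path? Along the path Si6-C4 changes before Si6-C5, and along the path the bonds change in one stage.

How high is the climb to this saddle point? Here barriers are counted from the minimum at the reactant end of the path; unless something else is named they are given in electronic energy, in the gas phase, at M06-2X/def2-TZVP//B3LYP-D3(BJ)/def2-SVP. The calculation arrives at a 45.7 kcal/mol barrier in electronic energy above the minimum at the reactant end of the path at M06-2X/def2-TZVP//B3LYP-D3(BJ)/def2-SVP in the gas phase.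

Where does the step end? The path closes with a reaction energy of 3.2 kcal/mol in electronic energy between the minima at the two ends of the path at M06-2X/def2-TZVP//B3LYP-D3(BJ)/def2-SVP in the gas phase.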